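In `COc1ccc([C:7]#[N+:1][CH2-:4])cc1.C[Se][CH:6]=[CH2:8]>>COc1ccc([C:7]2=[N:1][CH2:4][C@H:6]([Se]C)[CH2:8]2)cc1`, the bonds that have to be made are C7-C8 and C4-C6, and C8-C6 drops to a single bond. The step drawn here, read from left to right, is a 1,3-dipolar cycloaddition of a nitrile ylide to an alkene. The nitrile ylide is a chain of three atoms, C7, N1 and C4. C7 carries a para-methoxyphenyl ring and no hydrogen, and a triple bond joins it to N1, which bears a formal positive charge. C4 is a methylene carbon with a formal negative charge, singly bonded to N1. The alkene is a vinyl selenide: C6 carries one hydrogen and a methylselanyl group, in which selenium links C6 to a methyl carbon, whereas C8 is an unsubstituted methylene end. The new bonds pair the ends of the chain with the alkene carbons: C4 meets the selenium-bearing C6, and C7 meets the unsubstituted C8. The carbon-nitrogen triple bond of the ylide appears as a double bond in the product, and the formal charges are gone from the drawing. The product is a neutral five-membered ring of C7, N1, C4, C6 and C8. C4 and C8 are methylene carbons in this ring, C4 next to N1 and C8 next to C7. C6, between them, is a stereocentre, drawn as a single configuration. Every barrier is taken from the separated molecules; one level serves throughout, B3LYP-D3(BJ)/def2-SVP, and the energies are electronic; no structure was relaxed in a solvent model: each such model acts on the gas-phase geometries as they are. In the gas phase this step's barrier is 4.3 kcal/mol; in a conductor-like polarizable continuum model of toluene it is 5.0 kcal/mol; that makes a shift of +0.7 kcal/mol. In the class as counted, 166 steps, the median shift of the barrier is +1.0 kcal/mol; eight of ten lie between +0.5 kcal/mol and +1.5 kcal/mol; this step belongs to those counted and lies within that span. Where a further step of this class comes in, the estimate of the barrier in the conductor-like model of toluene is the value in the gas phase plus 1.0 kcal/mol; the margin that goes with the estimate is 0.5 kcal/mol, the span's greatest distance from the median; what the margin covers is the shift's spread among the counted steps, not a model's error. For the step at hand, 4.3 kcal/mol plus 1.0 kcal/mol gives 5.3 kcal/mol; in the conductor-like model of toluene the calculation finds 5.0 kcal/mol; the gap, 0.3 kcal/mol, lies inside the margin; with nothing added the gap would be 0.7 kcal/mol.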